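What can be read off the structures, before any number is asked for? The step as drawn is `[C@@H]1([C@H](C)[C@H:2]2C[C@@H](C1)C2(C)C)NCc1c(nc([nH]1)C1CC1)CCC.c1cccc2C(=O)[N:9](C(c12)=O)[O:7]>>[C@H]1(C)[C@H](NCc2[nH]c(nc2CCC)C2CC2)C[C@@H]2C[C:2]1C2(C)C.c1ccc2c(C([N:9](C2=O)[OH:7])=O)c1`. C2 is a ring carbon, and H2 is its only hydrogen. Its three carbon neighbours are a ring methylene, a ring methine bearing a methyl group, and a quaternary carbon bearing two methyl groups. Next to that methine in the ring stands the carbon bearing the amine nitrogen. In the phthalimide oxyl, O7 sits on N9, and N9 is flanked by two carbonyl groups. O7 has no other bond and is drawn with the unpaired electron.

As drawn, the step is a hydrogen atom transfer to the phthalimide N-oxyl radical.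

Which bonds must change? C2-H2 breaks and H2-O7 forms. How far has each of them changed at the saddle point? That cannot be read from a drawing. The reactant has a C2-H2 distance of 1.09 Å at the reactant end, and the product has H2-O7 at 0.99 Å at the path's end. Between these two pictures, the saddle point shows H2-O7 measuring 1.22 Å and C2-H2 at 1.32 Å at the saddle.

Does N9-O7, drawn single on both sides, take any part? The drawing is silent on this. The computed lengths are N9-O7 at 1.26 Å at the reactant end, N9-O7 at 1.33 Å in the transition structure and N9-O7 at 1.36 Å at the end of the path.

Now for the energies: gas-phase free energy (298 K and 1 atm, low modes after Grimme) is meant, measured from the partners' complex. A neural network potential named OrbMol v2 provided the energies and coordinates. The potential aims to copy ωB97M-V/def2-TZVPD. The electronic energies were corrected by a small network taught on related steps at the potential's target DFT level. What does it cost to reach this saddle point? The calculation gives a barrier that comes to 19.9 kcal/mol. And where does the step finish? Computed for the step is a 16.2 kcal/mol reaction energy, from start to end of the path, where the products remain together as one complex. The barrier starts from a single arrangement and conformer of the partners, and a lower one may exist. Thermal terms stem from the uncorrected potential.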